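For the step `[C-:2]#[O+:3].CC(C)[C:6](=O)[NH2:9]>>CC(C)[C:6](=O)[C:2](=[O:3])[NH2:9]`, what has to happen at C6-C2, C2-N9, C6-N9 and C2-O3, and what sits at these atoms? The class of this step gathers steps that start from two molecules, drawn from a public data set and recomputed alike, in each of which, as here, a carbon-carbon bond forms, a carbon-nitrogen bond forms, a carbon-nitrogen bond breaks and a carbon-oxygen triple bond becomes a double bond. For the class it counts which bonds change and which of them share an atom, nothing else in the molecules; no member has more than 10 non-hydrogen atoms. C6-C2 and C2-N9 form, C6-N9 breaks, and C2-O3 drops to a double bond. One reactant is carbon monoxide, drawn with a formal negative charge on C2 and a formal positive charge on O3; C2 bears only O3. The other reactant is isobutyramide. Its carbonyl carbon C6 bears a doubly bonded oxygen, an isopropyl group and N9, and N9 carries two hydrogens. The carbon C2 ends up between C6 and N9, the two atoms that the amide holds bonded to each other. At the saddle point three of the four labelled atoms form a ring, and the fourth lies outside it. New in the product are the C6-C2 link between two carbonyl carbons and the C2-N9 amide bond: C6 is now a ketone carbon bearing its oxygen, the isopropyl group and C2, C2 is an amide carbon bearing O3, N9 and C6, and N9 bears C2 and two hydrogens. The formal charges of carbon monoxide are gone. Barriers from the separated molecules, in electronic energy, in the gas phase, on geometries optimised at B3LYP-D3(BJ)/def2-SVP. This step's barrier is 62.1 kcal/mol at M06-2X/def2-TZVP and 62.4 kcal/mol at ωB97M-V/def2-TZVP: it moves by +0.3 kcal/mol. Among the 68 steps of its class computed alike the median move is +0.5 kcal/mol; between -0.4 kcal/mol and +1.3 kcal/mol lie eight of ten: this step lies inside that span. A small median move, +0.5 kcal/mol: the allowance is what to mind; take the barrier at M06-2X/def2-TZVP of a next step computed alike and add the median of its class; the barrier at ωB97M-V/def2-TZVP should lie within 0.9 kcal/mol of that: in the class itself that held for eight of ten or more of the steps. This step's own barriers, 62.1 kcal/mol at M06-2X/def2-TZVP and 62.4 kcal/mol at ωB97M-V/def2-TZVP, differ by 0.3 kcal/mol; the class's median added gives a sum of 62.6 kcal/mol, 0.2 kcal/mol away: within the allowance. The 68 steps counted include this step.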